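`CS[C:7](=[S:3])[O:1][c:2]1ccc(-c2ccncc2)cc1`

One ring position varies in this series: the carbon para to C2, on the six-membered ring that bears the oxygen O1. It carries 4-pyridyl, dimethoxymethyl, hydrogen, 3-fluorophenyl, acetoxymethyl, methoxy, phenoxy, cyano or 3-pyridyl. The 4-pyridyl member, `CSC(=S)Oc1ccc(-c2ccncc2)cc1`, shows the frame that all nine share, and its reaction as drawn is `CS[C:7](=[S:3])[O:1][c:2]1ccc(-c2ccncc2)cc1>>CS[C:7]([S:3][c:2]1ccc(-c2ccncc2)cc1)=[O:1]`. In each member the ring carbon C2 moves from oxygen to sulfur: C2-S3 forms and C2-O1 breaks. In the same step O1-C7 rises to a double bond and C7-S3 drops to a single bond, while the methylthio group stays where it is on C7. The groups fall into families by the atom that joins them to the ring. The 4-pyridyl, 3-pyridyl and 3-fluorophenyl groups attach through a carbon of a second six-membered ring. Dimethoxymethyl and acetoxymethyl attach through a saturated carbon, methoxy and phenoxy through oxygen, and cyano through the carbon of a triple bond; hydrogen marks the unsubstituted parent. The varied group is bonded to none of the reacting atoms, and the ring stands between it and C2. Two questions are open. How high is the barrier to this shift, and how wide is its spread across the nine groups? And what else changes from one group to the next?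

Throughout, the level is ωB97M-V/def2-TZVP//B3LYP-D3(BJ)/def2-SVP in the gas phase, the energies are given in electronic energy and a barrier is counted from the reactant at its lowest located minimum, unless something else is named. The lowest barrier in electronic energy above the reactant at its lowest located minimum at ωB97M-V/def2-TZVP//B3LYP-D3(BJ)/def2-SVP in the gas phase in the series is 39.1 kcal/mol, for the cyano member. The highest barrier in electronic energy above the reactant at its lowest located minimum at ωB97M-V/def2-TZVP//B3LYP-D3(BJ)/def2-SVP in the gas phase in the series is 44.0 kcal/mol, for the methoxy member. The spread amounts to a range of 4.9 kcal/mol between the lowest and the highest value of the barrier in electronic energy above the reactant at its lowest located minimum at ωB97M-V/def2-TZVP//B3LYP-D3(BJ)/def2-SVP in the gas phase in the series. Between these values, the calculation places a barrier of 41.2 kcal/mol in electronic energy above the reactant at its lowest located minimum at ωB97M-V/def2-TZVP//B3LYP-D3(BJ)/def2-SVP in the gas phase for the 4-pyridyl member. The barrier in electronic energy above the reactant at its lowest located minimum at ωB97M-V/def2-TZVP//B3LYP-D3(BJ)/def2-SVP in the gas phase for the dimethoxymethyl member, 41.9 kcal/mol, and that for the hydrogen member, 41.9 kcal/mol, are about the same. The barrier in electronic energy above the reactant at its lowest located minimum at ωB97M-V/def2-TZVP//B3LYP-D3(BJ)/def2-SVP in the gas phase for the 3-fluorophenyl member, 41.5 kcal/mol, and that for the acetoxymethyl member, 41.4 kcal/mol, are about the same. The phenoxy group, joined through oxygen, gives a barrier of 42.9 kcal/mol in electronic energy above the reactant at its lowest located minimum at ωB97M-V/def2-TZVP//B3LYP-D3(BJ)/def2-SVP in the gas phase for the phenoxy member. The other pyridine position brings a barrier of 41.5 kcal/mol in electronic energy above the reactant at its lowest located minimum at ωB97M-V/def2-TZVP//B3LYP-D3(BJ)/def2-SVP in the gas phase for the 3-pyridyl member.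

Take the energy of the whole shift next. The cyano group brings a reaction energy of -14.6 kcal/mol in electronic energy between the reactant and the product, each at its lowest located minimum at ωB97M-V/def2-TZVP//B3LYP-D3(BJ)/def2-SVP in the gas phase for the cyano member. The parent has a reaction energy of -14.7 kcal/mol in electronic energy between the reactant and the product, each at its lowest located minimum at ωB97M-V/def2-TZVP//B3LYP-D3(BJ)/def2-SVP in the gas phase for the hydrogen member. The methoxy group brings a reaction energy of -15.8 kcal/mol in electronic energy between the reactant and the product, each at its lowest located minimum at ωB97M-V/def2-TZVP//B3LYP-D3(BJ)/def2-SVP in the gas phase for the methoxy member.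

How do the two reacting bonds look at the saddle point, and how is the charge spread there? For these quantities, charges are IAO charges and bond orders are Wiberg bond orders in the IAO basis, at B3LYP-D3(BJ)/def2-SVP. The optimised cyano structure has lengths of 2.27 Å for C2-S3 and 1.83 Å for C2-O1 at the transition state of the cyano member. The parent structure has lengths of 2.32 Å for C2-S3 and 1.88 Å for C2-O1 at the transition state of the hydrogen member. The methoxy structure has lengths of 2.34 Å for C2-S3 and 1.89 Å for C2-O1 at the transition state of the methoxy member. Where on the path does the saddle point stand? The transition state is central in all nine members. Which of C2-O1 and C2-S3 has come further in a given member? C2-O1 and C2-S3 are about equally far along at the transition state of the 4-pyridyl member, and C2-O1 and C2-S3 are about equally far along at the transition state of the 3-pyridyl member. In the same way, at the transition state of the 3-fluorophenyl member, C2-O1 and C2-S3 are about equally far along, and at the transition state of the acetoxymethyl member, C2-O1 and C2-S3 are about equally far along. With oxygen as the link, at the transition state of the phenoxy member, C2-O1 and C2-S3 are about equally far along. The atom that takes up the new bond is S3, and its charge is the remaining quantity. The cyano structure carries a charge of -0.01 e on S3 at the transition state of the cyano member. The parent structure carries a charge of -0.05 e on S3 at the transition state of the hydrogen member. The methoxy structure carries a charge of -0.06 e on S3 at the transition state of the methoxy member.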